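Which bonds are made and broken in `CC(C)[C:4]1=[CH:1][CH:3]=[CH:8][C@H:9]1[B:7](C)C>>CC(C)[C:4]1=[CH:9][C@H:8]([B:7](C)C)[CH:3]=[CH:1]1`, and what barrier does this step have?

The bond to be made is B7-C8, and the bond to be broken is B7-C9. As drawn, from left to right, this step is a [1,5]-sigmatropic shift of a boryl group around a cyclopentadiene ring. Let us read the reactant, `C[B:7](C)[C@@H:9]1[CH:8]=[CH:3][CH:1]=[C:4]1C(C)C`, from its drawing. It is a five-membered carbon ring, running C4, C1, C3, C8, C9 and closing from C9 back to C4. Two ring bonds are drawn double, C1-C4 and C8-C3. C9 is the one saturated ring carbon: it bears a hydrogen and the boron atom B7, and it is joined to C8 on one side and to C4 on the other. B7 carries two methyl groups as well as its bond to C9. C4 bears the isopropyl group, and C1, C3 and C8 each bear one hydrogen.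

C8 is the ring neighbour of C9, and it is the atom that receives B7. The two methyl groups remain on boron, and the isopropyl group remains on C4. The ring bonds change as well. C8-C3 drops to a single bond, and C1-C4 drops to a single bond. C9-C4 rises to a double bond, and C3-C1 rises to a double bond. In the product, `C[B:7](C)[C@@H:8]1[CH:3]=[CH:1][C:4](C(C)C)=[CH:9]1`, C8 is the saturated ring carbon, bearing a hydrogen and B7, while C9 now bears one hydrogen and is doubly bonded to C4.

Both barriers are electronic energies in the gas phase, counted from the reactant at its lowest located minimum, on geometries from B3LYP-D3(BJ)/def2-SVP. The barrier of this step: 3.6 kcal/mol at B3LYP-D3(BJ)/def2-SVP; 3.1 kcal/mol at ωB97M-V/def2-TZVP; the move, -0.5 kcal/mol. The 44 steps of its class computed alike show -1.2 kcal/mol in the median for that change, eight of ten between -2.3 kcal/mol and -0.5 kcal/mol: this step lies at the upper edge of that span. What to allow for on a next step of this class computed alike: 1.1 kcal/mol around the barrier at B3LYP-D3(BJ)/def2-SVP with the class's median added, as in eight of ten or more of these steps. This step's own sum, 2.4 kcal/mol, misses its barrier at ωB97M-V/def2-TZVP by 0.7 kcal/mol: within the allowance; without the median added the miss is 0.5 kcal/mol; this step is itself among the 44 steps counted.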